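Start with what hangs on the reacting atoms in `C/[N:2]=[N+:1](\C)[N-:9]C.c1csc([C:4]#[CH:8])c1>>C[N:2]1[N:1](C)[N:9](C)[C:4](c2cccs2)=[CH:8]1`. Every nitrogen of the three-atom chain carries one methyl group. N1 stands in the middle with the formal plus charge. N9, at one end, has the formal minus charge and a single bond to N1, while N2, at the other end, has a double bond to N1. The plus and the minus cancel, so the chain molecule is neutral overall. On the other molecule a thiophene ring sits on C4, one end of the triple bond, joined through its carbon next to sulfur. C8, the other end of the triple bond, carries a hydrogen.

Now compare the two sides as a chemist reads a scheme. Nothing leaves: the product holds every atom of both reactants. N2 and N9 are the ends of the chain, C4 and C8 the ends of the alkyne, and the product pairs them off. N2-C8 forms, and N9-C4 forms, so two new bonds close a ring. The chain supplies three ring atoms and the alkyne supplies two, which gives a five-membered ring running N2, N1, N9, C4, C8 and back to N2. N2-N1 drops to a single bond. C8-C4 drops to a double bond, and that double bond stays in the ring with the thiophene ring on C4 and the hydrogen on C8. The product as drawn has no formal charges, and the methyl groups and the thiophene ring stay where they were.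

What does it take to close that ring?

Energies are electronic, at B3LYP-D3(BJ)/def2-SVP; the barrier is counted from the complex of the two partners; each number in a solvent rests on single points at the gas-phase geometries and is set against the gas phase; 0.5 kcal/mol or less counts as about the same. At the saddle point the reacting atoms form a ring of five atoms. The calculation gives this ring closure a barrier of 10.9 kcal/mol in the gas phase. In acetonitrile the conductor-like model raises the barrier by 2.4 kcal/mol and SMD raises it by 1.5 kcal/mol. In toluene the conductor-like model raises the barrier by 1.3 kcal/mol and SMD raises it by 0.2 kcal/mol: the second counts as about the same as in the gas phase. N1 stands between N2 and N9 in the product and gains no new partner in this step. Of the two solvents in the conductor-like model, acetonitrile gives the higher barrier, by 1.1 kcal/mol. The charges are IAO charges. The labelled atoms are N1, N2 and N9 of the nitrogen chain and C4 and C8 of the alkyne, and at them N2-C8 and N9-C4 form, N2-N1 drops to a single bond and C8-C4 drops to a double bond. At the transition state the labelled atoms bear 0.23 e less charge, signs aside, than at the reactant end of the path. Take 100 steps computed alike whose labelled atoms bear over 0.10 e less charge, signs aside, at the transition state: acetonitrile in the conductor-like model lowers the barrier in 30 of them, leaves it about the same in 35 and raises it in 35; this step is among the 35 with the higher barrier; in SMD acetonitrile raises this step's barrier.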